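Let us put the reaction on the board: `O=[C:7]=[C:2](F)F.FC(F)(F)[C:3]#[C:9]Oc1ccccc1>>O=[C:7]1[C:2](F)(F)[C:9](Oc2ccccc2)=[C:3]1C(F)(F)F`. Two bonds have to form, C2-C9 and C7-C3. On one partner, C2-C7 drops to a single bond; on the other, the triple bond C3-C9 becomes a double bond. C7 keeps its oxygen, C2 keeps its two fluorines, C9 keeps the phenoxy oxygen, and C3 keeps the trifluoromethyl group. The product holds a four-membered carbon ring.

As drawn, from left to right, this step is a [2+2] cycloaddition of a ketene with an alkyne to a cyclobutenone.

We have plain questions to put to this step. How high is the climb to the saddle point? And when one of us quotes "the barrier", which number is meant, given that one saddle point can carry several correct values? So we need to fix our ground before any energy goes up.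

Our ground rule for the board: the setting, unless another is named: electronic energy, ωB97M-V/def2-TZVP//B3LYP-D3(BJ)/def2-SVP, the gas phase, with a barrier measured from the separated molecules. On that footing the saddle point carries a 4.8 kcal/mol barrier at ωB97M-V/def2-TZVP//B3LYP-D3(BJ)/def2-SVP in the gas phase, in electronic energy, above the separated molecules. That is our bare number, and we now go outward from it, one term at a time.

Zero-point energy is the next term to bring in. With it, the calculation has a 5.3 kcal/mol barrier at ωB97M-V/def2-TZVP//B3LYP-D3(BJ)/def2-SVP in the gas phase, in electronic energy with zero-point energy, above the separated molecules. At B3LYP-D3(BJ)/def2-SVP in the gas phase, electronic energy with zero-point energy in place of electronic energy moves the barrier, counted from the separated molecules, by 0.5 kcal/mol: the two values count as about the same.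

Then we move to enthalpy. The enthalpy of activation is the enthalpy of the saddle point minus that of the reactants, where each enthalpy is the electronic energy plus the zero-point energy, the thermal energy and the pressure-volume term. Here the calculation has a 5.1 kcal/mol barrier at ωB97M-V/def2-TZVP//B3LYP-D3(BJ)/def2-SVP in the gas phase, in enthalpy, above the separated molecules. At B3LYP-D3(BJ)/def2-SVP in the gas phase, enthalpy in place of electronic energy moves the barrier, counted from the separated molecules, by 0.3 kcal/mol: the two values count as about the same.

Free energy is the next stop on our list, with every mode treated as harmonic. The saddle point now comes with a 17.8 kcal/mol barrier at ωB97M-V/def2-TZVP//B3LYP-D3(BJ)/def2-SVP in the gas phase, in free energy (harmonic, 1 atm), above the separated molecules. At B3LYP-D3(BJ)/def2-SVP in the gas phase, free energy (harmonic, 1 atm) in place of electronic energy raises the barrier, counted from the separated molecules, by 13.0 kcal/mol.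

Now we look at the low modes and take them after Grimme. That treatment brings an 18.8 kcal/mol barrier at ωB97M-V/def2-TZVP//B3LYP-D3(BJ)/def2-SVP in the gas phase, in free energy (low modes after Grimme, 1 atm), above the separated molecules.

One choice remains on our board, the standard state, and we now take it as molar. The harmonic treatment there comes with a 15.9 kcal/mol barrier at ωB97M-V/def2-TZVP//B3LYP-D3(BJ)/def2-SVP in the gas phase, in free energy (harmonic, 1 M), above the separated molecules. The Grimme treatment there comes with a 16.9 kcal/mol barrier at ωB97M-V/def2-TZVP//B3LYP-D3(BJ)/def2-SVP in the gas phase, in free energy (low modes after Grimme, 1 M), above the separated molecules.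

Where does the step lead, once the ring has closed? We write down a reaction energy of -77.0 kcal/mol at B3LYP-D3(BJ)/def2-SVP in the gas phase, in electronic energy, between the minima at the two ends of the path. We also write down a reaction energy of -79.4 kcal/mol at ωB97M-V/def2-TZVP//B3LYP-D3(BJ)/def2-SVP in the gas phase, in electronic energy, between the minima at the two ends of the path.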